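The first thing the forecaster thought of was the trifluoromethyl group and what it would do to the carbon that bears it. The step as drawn is `C[N-:1][N+:7]#[C:4]C(F)(F)F.Fc1cc(F)cc(C[C:2]#[CH:9])c1>>C[n:1]1[n:7][c:4](C(F)(F)F)[c:2](Cc2cc(F)cc(F)c2)[cH:9]1`. As drawn, from left to right, this step is a 1,3-dipolar cycloaddition of a nitrile imine to an alkyne. Partner A is `C[N-:1][N+:7]#[C:4]C(F)(F)F`, which bears N1, C4 and N7, and partner B is `[CH:9]#[C:2]Cc1cc(F)cc(F)c1`, which bears C2 and C9. In partner A the methyl group stands on N1, which carries the formal negative charge, N7 in the middle carries the formal positive charge, and C4 bears the trifluoromethyl group. In partner B the internal carbon C2 bears the difluorobenzyl arm and the terminal carbon C9 bears hydrogen. Two bonds form, C4-C2 and N1-C9, so a five-membered ring closes.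

What has to be known? Three things: how long the two new bonds are at the transition state, what that transition state looks like, and how high the barrier stands.

The forecaster reasoned that the trifluoromethyl group should draw electron density from C4 and leave that carbon electrophilic. The forecaster took C2 for the more nucleophilic end of the alkyne, probably mistakenly, since in an alkyne of this kind that is usually the terminal carbon, C9. From this pairing the forecaster concluded that C4-C2 should be noticeably shorter than N1-C9 at the transition state. Both distances were expected to stay long beside the final ring bonds, so the transition state should be early. The forecaster reasoned that a reactive dipole meeting this alkyne should give a favourable frontier-orbital match, and that the height of the barrier should rest on that match.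

Does the path stop anywhere between the partners and the ring? Along the path the bonds change in one stage, and the saddle point on it has a single imaginary frequency of 355i cm-1.

How long is C4-C2 there? The optimised structure has a C4-C2 distance of 2.36 Å at the transition state. The forecast of 2.22 Å for C4-C2 was 0.14 Å too short, which counts as a hit. And the other new bond? The same structure has an N1-C9 distance of 2.38 Å. The forecast of 2.48 Å for N1-C9 was 0.10 Å too long, which counts as a hit.

A distance needs a yardstick. The finished ring supplies one, with a C4-C2 distance of 1.42 Å at the product end of the path and an N1-C9 distance of 1.36 Å.

By bond order is meant the Wiberg bond order in the IAO basis, by charge the IAO charge, at B3LYP-D3(BJ)/def2-SVP. By that measure, how much bond is present at the saddle point? The two new contacts carry a C4-C2 bond order of 0.22 at the transition state and an N1-C9 bond order of 0.20. On average the two forming bonds stand at 17% of their change in bond order. The blind forecast that the transition state would be early holds: the saddle point is early.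

How do the two new bonds stand against each other? C4-C2 and N1-C9 are about equally far along at the transition state, with a synchronicity of 0.98 at the transition state. And what of the bonds already present in the partners? The saddle point shows an N7-N1 bond order of 1.52 at the transition state, a C4-N7 bond order of 2.03 and a C2-C9 bond order of 2.63.

The energy remains to be asked about, and two figures are wanted: the overall change and the height of the pass. Unless something else is named, an energy here is an electronic energy with zero-point energy at ωB97M-V/def2-TZVP on geometries from B3LYP-D3(BJ)/def2-SVP in the gas phase, and a barrier is counted from the complex of the two partners. Over the whole step the calculation arrives at a reaction energy in electronic energy with zero-point energy between the minima at the two ends of the path at ωB97M-V/def2-TZVP//B3LYP-D3(BJ)/def2-SVP in the gas phase that comes to -107.5 kcal/mol.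

And how high is the pass? The calculation gives a 12.5 kcal/mol barrier in electronic energy with zero-point energy above the complex of the two partners at ωB97M-V/def2-TZVP//B3LYP-D3(BJ)/def2-SVP in the gas phase. The blind forecast of 12.5 kcal/mol for the barrier in electronic energy with zero-point energy above the complex of the two partners at ωB97M-V/def2-TZVP//B3LYP-D3(BJ)/def2-SVP in the gas phase was exactly right, which counts as a hit.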